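In the step `[H]/N=[CH:8]/[N:7](O)/[C:2](N)=[N:5]/C>>[H]/N=[CH:8]/[N:5](C)/[C:2](N)=[N:7]/O`, a hydroxy group sits on N7, an amino group on C2 and a methyl group on N5, while C8 bears one hydrogen and a double bond to a terminal nitrogen that itself carries one hydrogen. Sorted by what happens to the bonds, this step stands with steps that start from one molecule, from two public data sets, recomputed alike, in which likewise a carbon-nitrogen bond forms, a carbon-nitrogen bond breaks, a carbon-nitrogen single bond becomes a double bond and a carbon-nitrogen double bond becomes a single bond. Membership goes by the changing bonds and by which of them share an atom, not by what else the molecule bears; the largest member has 9 non-hydrogen atoms. The reactant is one open-chain molecule with C2 as its centre: three nitrogen atoms surround this carbon, namely the amino nitrogen, N7 by a single bond and N5 by a double bond. N7 has three neighbours among the heavy atoms: the oxygen of the hydroxy group, C2 and C8. N5 has two: the methyl carbon and C2. N5-C8 forms as a new bond, and C8-N7 breaks in the same step. C2-N7 rises to a double bond, and N5-C2 drops to a single bond. At the saddle point the reacting atoms C2, N5, C8 and N7 form a ring of four atoms. The product `[H]/N=[CH:8]/[N:5](C)/[C:2](N)=[N:7]/O` has C8 attached to N5, which now bears the methyl group, C2 and C8, while N7 now bears the hydroxy group and a double bond to C2. Gas phase, electronic energies, barriers from the minimum at the reactant end of the path; the geometries come from B3LYP-D3(BJ)/def2-SVP. At B3LYP-D3(BJ)/def2-SVP this step's barrier is 34.7 kcal/mol, at ωB97M-V/def2-TZVP 34.2 kcal/mol: a move by -0.5 kcal/mol. That move has a median of -0.6 kcal/mol in its class (83 steps computed alike) and runs from -2.2 kcal/mol to +4.5 kcal/mol in eight of ten: this step lies inside that span. The class's median move, -0.6 kcal/mol, is smaller than the allowance, so it is the allowance that counts; the barrier at ωB97M-V/def2-TZVP of a next step computed alike is estimated by its barrier at B3LYP-D3(BJ)/def2-SVP with the class's median added, give or take 5.1 kcal/mol: eight of ten or more of the counted steps lay inside. Taken as it is, this step's barrier at B3LYP-D3(BJ)/def2-SVP misses the one at ωB97M-V/def2-TZVP by 0.5 kcal/mol; with the median added the sum reads 34.1 kcal/mol and misses by 0.1 kcal/mol: within the allowance. This step is one of the 83 steps counted.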